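How high a barrier stands in the way of `CCCc1cc[c:2]([O:4][C:3](SC)=[S:8])cc1>>CCCc1cc[c:2]([S:8][C:3](SC)=[O:4])cc1`? The step drawn here, read from left to right, is a 1,3 shift of an aryl group from oxygen to sulfur in O-aryl thiono compounds.

Start with what the drawing demands. On the left, C2, a ring carbon para to the propyl chain, is bonded to O4; O4 is bonded to C3, which carries the methylthio group and a double bond to S8. On the right, C2 is bonded to S8, and C3 carries a double bond to O4. C2-S8 forms and C2-O4 breaks. O4-C3 rises to a double bond, and C3-S8 drops to a single bond.

What has to be known about the transition state? How long are C2-S8 and C2-O4 there? The optimised structure has lengths of 2.33 Å for C2-S8 and 1.88 Å for C2-O4 at the transition state. The ends of the path supply the scale: C2-O4 measuring 1.40 Å at the reactant end of the path and C2-S8 measuring 1.78 Å at the product end of the path.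

How far has each bond come? For that question, the charges are IAO charges and the bond orders are of Wiberg's kind, in the IAO basis, at B3LYP-D3(BJ)/def2-SVP. The saddle structure carries a C2-S8 bond order of 0.51 at the transition state and a C2-O4 bond order of 0.41. C2-S8 has covered 50% of the way to its product bond order, and C2-O4 has covered 56% of the way to its product bond order.

Where does that place the transition state between reactant and product? The transition state is central, with a synchronicity of 0.94 at the transition state. And how many stages does the path take? Along the path the bonds change in one stage.

Which of O4 and S8 takes up charge on the way? The path opens with O4 with a charge of -0.29 e at the reactant end of the path and S8 with a charge of -0.16 e. It reaches the saddle with O4 with a charge of -0.38 e at the transition state and S8 with a charge of -0.06 e.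

Now the opening question, which needs an energy convention: unless something else is named, barriers are counted from the reactant at its lowest located minimum and given in free energy (harmonic, 1 M), in the gas phase, at ωB97M-V/def2-TZVP//B3LYP-D3(BJ)/def2-SVP. The calculation gives a barrier of 41.8 kcal/mol in free energy (harmonic, 1 M) above the reactant at its lowest located minimum at ωB97M-V/def2-TZVP//B3LYP-D3(BJ)/def2-SVP in the gas phase. Where does the step end? It closes with a reaction energy that comes to -15.6 kcal/mol in free energy (harmonic, 1 M) between the reactant and the product, each at its lowest located minimum at ωB97M-V/def2-TZVP//B3LYP-D3(BJ)/def2-SVP in the gas phase.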